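The reaction as drawn: `CO[B:8](OC)[CH2:1]/[CH:6]=[CH:4]\C.C[CH:3]=[O:2]>>CO[B:8](OC)[O:2][C@H:3](C)[C@@H:4](C)[CH:6]=[CH2:1]`. Groups first. Boron B8 carries two methoxy groups and the methylene carbon C1. C1 is bonded to the alkene carbon C6, and C6 is double-bonded to C4, which carries a methyl group; across that double bond, the methyl group and C1 stand cis. This molecule is a boronic ester. Its partner is acetaldehyde, whose carbonyl carbon C3 carries a methyl group and a hydrogen, with O2 as the carbonyl oxygen. The reacting atoms B8, C1, C6, C4, C3 and O2 form a ring of six atoms, boat-shaped at the saddle point. The carbonyl oxygen binds boron as B8-O2 forms, and C4-C3 forms between the alkene carbon and the carbonyl carbon. C1-B8 breaks, taking boron off the carbon chain. O2-C3 drops to a single bond, C4-C6 drops to a single bond, and C6-C1 rises to a double bond. What is new in the product: boron now bears three oxygens, C3 bears the oxygen O2 and the carbon C4, and C4 bears a vinyl group ending in C1. C3 and C4 are drawn as stereocentres.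

This reaction's class has a card (a summary in numbers, counted over reactions of one class), which rests on 37 reactions of our own computing; each is, as drawn, an allylboration of an aldehyde; all of them pair 2-allyl-1,3,2-dioxaborolane with an aliphatic aldehyde, or a dimethyl allylic boronate with an aliphatic aldehyde or oxazole-2-carbaldehyde; for each the path counted is the one that passes through a boat-shaped saddle point. Electronic energies throughout, at ωB97M-V/def2-TZVP//B3LYP-D3(BJ)/def2-SVP in the gas phase; barriers are measured from the separated molecules. The card's median barrier is 11.7 kcal/mol, and eight of ten of its barriers lie between 9.1 kcal/mol and 14.3 kcal/mol. As an estimate for a member left out, the median of the others has a mean absolute error of 1.8 kcal/mol; for 62% of the members it lies within two kcal/mol. The estimate for this reaction is 11.7 kcal/mol: the median of the members beside it. Calculated, this reaction's barrier is 11.0 kcal/mol. This barrier lies inside the span in which eight of ten of the card's barriers lie. The estimate stands 0.7 kcal/mol too high, which is smaller than the 1.8 kcal/mol that the card errs by on the mean. At the saddle point, eight of ten of the card's reactions show C4-C3 at 2.22 Å to 2.38 Å; estimate 2.28 Å, calculation 2.22 Å; eight of ten of the card's reactions show B8-O2 at 1.52 Å to 1.62 Å; estimate 1.57 Å, calculation 1.53 Å; eight of ten of the card's reactions show C1-B8 at 1.72 Å to 1.81 Å; estimate 1.77 Å, calculation 1.80 Å.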